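`NC(=O)[CH:2]=[CH2:4].Fc1ccc([C:10](=[O:3])[O:9][OH:5])cc1>>NC(=O)[C@H:2]1[CH2:4][O:5]1.Fc1ccc([C:10]([OH:3])=[O:9])cc1`

`FC(F)(F)[CH:2]=[CH2:4].Fc1ccc([C:10](=[O:3])[O:9][OH:5])cc1>>FC(F)(F)[C@H:2]1[CH2:4][O:5]1.Fc1ccc([C:10]([OH:3])=[O:9])cc1`

Taken from left to right as drawn, the one reaction is an epoxidation of an alkene by a peracid (the Prilezhaev reaction) and so is the other.

One change separates the two structures: C2 carries a carbamoyl group in the carbamoyl member and a trifluoromethyl group in the trifluoromethyl member. Left-hand side, for each: an alkene with its double bond between C4 and C2, where C4 is a bare methylene end and C2 holds the group and one hydrogen, plus the peracid, in which C10 bears O3 as its carbonyl oxygen and O9 as a singly bonded oxygen, with the chain running on from O9 to O5 to H5. Right-hand side, for each: an epoxide, a three-membered ring of C2, C4 and O5, plus a carboxylic acid, in which C10 is double-bonded to O9 and O3 carries the former H5.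

The bond changes are identical in both members. Three bonds are new on the right: C4-O5, C2-O5 and H5-O3. Two are gone: O5-H5 and O5-O9. C4-C2 drops to a single bond, O9-C10 rises to a double bond and C10-O3 drops to a single bond.

The changed group stands directly on an atom whose bonds change, on both sides. On the left that atom, C2, is an alkene carbon next to C4; on the right it is a ring carbon of the epoxide, bonded to C4 and O5.

A reaction energy is, for both members, the difference between the separate, relaxed molecules of the two sides, left-hand side subtracted from right-hand side; neither the kind of energy nor the medium changes: each number is an electronic reaction energy in the gas phase; the structures of reactants and products were optimised once, at B3LYP-D3(BJ)/def2-SVP, and both levels use them; which member has the lower, that is the more negative, reaction energy is said only for differences above 1.0 kcal/mol.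

The reaction energies at M06-2X/def2-TZVP are -54.7 kcal/mol (the carbamoyl member) and -52.6 kcal/mol (the trifluoromethyl member); the difference comes to 2.1 kcal/mol, and the lower value belongs to the carbamoyl member.

At ωB97M-V/def2-TZVP, -50.9 kcal/mol is computed as the reaction energy of the carbamoyl member, -48.8 kcal/mol as that of the trifluoromethyl member; the carbamoyl member's reaction energy is the lower of the two, by 2.1 kcal/mol.

Subtracting the carbamoyl member's reaction energy from the trifluoromethyl member's gives the energy of a formal exchange: the trifluoromethyl member's reaction forwards, the carbamoyl member's backwards.

The step from M06-2X/def2-TZVP to ωB97M-V/def2-TZVP changes the reaction energy of the carbamoyl member by +3.8 kcal/mol and that of the trifluoromethyl member by +3.8 kcal/mol: the difference stays at +2.1 kcal/mol, the same to the tenth.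

In this class, where 570 pairs of 412 reactions are counted, a reaction energy shifts by 3.1 kcal/mol in the median, a difference by 0.1 kcal/mol (sizes only); eight in ten differences change by 0.4 kcal/mol at most; a lower member can be named at M06-2X/def2-TZVP in 315 pairs: at ωB97M-V/def2-TZVP the same member is lower in 292, the other in none, and the call is too close in 23; that count includes this pair.

If the pair is a new one of this class, carry the difference at M06-2X/def2-TZVP over unchanged; eight times out of ten the difference at ωB97M-V/def2-TZVP lies within 0.4 kcal/mol of that; in 292 of the 315 ranked pairs the lower member stays the same; single reaction energies are shifted at least twice as much, 3.1 kcal/mol against 0.1 kcal/mol in the median; whether either level is right in itself, these counts do not say.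

The rule holds exactly here: the difference is the same to the tenth at both settings; the carbamoyl member stays the lower member, at M06-2X/def2-TZVP and at ωB97M-V/def2-TZVP.

How often such an estimate holds was counted on some computed cases of the class; for further cases it may hold less often.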